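`[H]/[N:6]=[CH:7]/[O:4][CH2:5][C:9]#[CH:1]`

Two bonds carry this rearrangement: N6-C1 forms and O4-C5 breaks. In the starting imidate `[H]/[N:6]=[CH:7]/[O:4][CH2:5][C:9]#[CH:1]` the oxygen O4 links the carbon C7 to the methylene carbon C5, which in turn bears the alkyne made of C9 and C1. In `[CH:1](=[C:9]=[CH2:5])[NH:6][CH:7]=[O:4]` the nitrogen N6 is attached to C1 and the oxygen O4 is attached to C7 alone. The remaining bonds of the chain are redrawn accordingly. C9-C1 drops to a double bond, and C5-C9 rises to a double bond, which leaves an allene. C7-O4 rises to a double bond and N6-C7 drops to a single bond, which leaves a formamide. At the saddle point the reacting atoms N6, C7, O4, C5, C9 and C1 form a ring of six atoms.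

The saddle point and the minima on both sides of it were optimised at B3LYP-D3(BJ)/def2-SVP; the other two levels considered are single points on those geometries. What remains open is how high the barrier stands, and how the number moves when the level is changed. As to conventions, energies are given in electronic energy at B3LYP-D3(BJ)/def2-SVP in the gas phase, unless something else is named, and a barrier is counted from the minimum at the reactant end of the path. For the climb to the saddle point the calculation gives a barrier in electronic energy above the minimum at the reactant end of the path at B3LYP-D3(BJ)/def2-SVP in the gas phase that comes to 30.0 kcal/mol. For the step from end to end it gives a reaction energy of -25.5 kcal/mol in electronic energy between the minima at the two ends of the path at B3LYP-D3(BJ)/def2-SVP in the gas phase.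

What does the next level make of the same step? The calculation gives a barrier in electronic energy above the minimum at the reactant end of the path at M06-2X/def2-TZVP//B3LYP-D3(BJ)/def2-SVP in the gas phase that comes to 36.0 kcal/mol. As a difference, set against B3LYP-D3(BJ)/def2-SVP, M06-2X/def2-TZVP//B3LYP-D3(BJ)/def2-SVP raises the barrier, counted from the minimum at the reactant end of the path, by 6.0 kcal/mol, both in electronic energy in the gas phase. Beside this barrier stands a reaction energy of -17.9 kcal/mol in electronic energy between the minima at the two ends of the path at M06-2X/def2-TZVP//B3LYP-D3(BJ)/def2-SVP in the gas phase.

The third level is treated in the same way. Here the calculation gives a barrier in electronic energy above the minimum at the reactant end of the path at ωB97M-V/def2-TZVP//B3LYP-D3(BJ)/def2-SVP in the gas phase that comes to 34.0 kcal/mol. As a difference, set against B3LYP-D3(BJ)/def2-SVP, ωB97M-V/def2-TZVP//B3LYP-D3(BJ)/def2-SVP raises the barrier, counted from the minimum at the reactant end of the path, by 4.0 kcal/mol, both in electronic energy in the gas phase. For the step from end to end the calculation then gives a reaction energy of -19.0 kcal/mol in electronic energy between the minima at the two ends of the path at ωB97M-V/def2-TZVP//B3LYP-D3(BJ)/def2-SVP in the gas phase.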